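Begin with what stays the same in both reactions. Take the trifluoromethyl member, with its atoms numbered: `O=[C:4]1[C@@H:1]2[CH:9]=[CH:8][C@:7](C(F)(F)F)([O:2]1)[CH:6]=[C:5]2C(F)(F)F>>O=[C:4]=[O:2].FC(F)(F)[c:7]1[cH:8][cH:9][cH:1][c:5](C(F)(F)F)[cH:6]1`. Both starting molecules have a six-membered carbon ring. A bridge of C4 and O2 spans it from C1 to C7, and C5 carries a trifluoromethyl group in both. Both reactions break two bonds, C1-C4 and C7-O2; carbon dioxide leaves, and the carbon ring ends up as a benzene ring.

What is changed? One group, the one on C7. You have seen the trifluoromethyl group there; the methyl member, `C[C@@:7]12[CH:8]=[CH:9][C@@H:1]([C:4](=O)[O:2]1)[C:5](C(F)(F)F)=[CH:6]2`, has a methyl group in its place. Where does that group sit relative to the reacting atoms? Directly on one of them: C7 is the atom that gives up its bond to O2. What does the swap do to the barrier? And what do you find at each of the two breaking bonds?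

You need the convention for the energies: energies are given in electronic energy at ωB97M-V/def2-TZVP//B3LYP-D3(BJ)/def2-SVP in the gas phase, unless something else is named, and a barrier is counted from the minimum at the reactant end of the path. In the calculation, going from the trifluoromethyl member to the methyl member lowers the barrier in electronic energy above the minimum at the reactant end of the path at ωB97M-V/def2-TZVP//B3LYP-D3(BJ)/def2-SVP in the gas phase by 3.9 kcal/mol, from 22.0 kcal/mol to 18.1 kcal/mol.

Now go to the two transition states and start at C7, where the change was made. How long is the carbon-oxygen bond there? The optimised structures have C7-O2 measuring 1.91 Å at the transition state of the trifluoromethyl member and C7-O2 measuring 1.94 Å at the transition state of the methyl member. Then turn to the other breaking bond, where you find C1-C4 measuring 1.77 Å at the transition state of the trifluoromethyl member and C1-C4 measuring 1.74 Å at the transition state of the methyl member.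

How far has each bond come? One note on the scale: the bond orders are of Wiberg's kind, in the IAO basis, at B3LYP-D3(BJ)/def2-SVP. C7-O2 is further along than C1-C4 at the transition state of the trifluoromethyl member, and at the transition state of the methyl member, C1-C4 is less advanced than C7-O2. What about the two bonds as a pair? The mean share of their change in bond order that the two breaking bonds have made at the transition state of the trifluoromethyl member, 41%, and that at the transition state of the methyl member, 39%, are about the same. How evenly do they change? The synchronicity at the transition state of the methyl member, 0.70, is smaller than that at the transition state of the trifluoromethyl member, 0.77.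

Where on the path does each saddle point stand? The transition state of the trifluoromethyl member is central, while the transition state of the methyl member is early. And where does the step end? The reaction energy in electronic energy between the minima at the two ends of the path at ωB97M-V/def2-TZVP//B3LYP-D3(BJ)/def2-SVP in the gas phase for the trifluoromethyl member, -49.3 kcal/mol, is lower than that for the methyl member, -45.7 kcal/mol.

Two more barriers remain for you to weigh against the pair you have already met. The calculation also yields a barrier for the trifluoromethyl member of 16.3 kcal/mol in electronic energy above the minimum at the reactant end of the path at B3LYP-D3(BJ)/def2-SVP in the gas phase. Beside it stands a barrier for the methyl member of 12.9 kcal/mol in electronic energy above the minimum at the reactant end of the path at B3LYP-D3(BJ)/def2-SVP in the gas phase.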